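The 2-chlorophenyl member: `C[CH:1]=[C:6]=O.Clc1ccccc1[CH:4]=[O:2]>>C[C@@H:1]1[C:6](=O)[O:2][C@H:4]1c1ccccc1Cl`. The 3,5-difluorophenyl member: `C[CH:1]=[C:6]=O.Fc1cc(F)cc([CH:4]=[O:2])c1>>C[C@H:1]1[C:6](=O)[O:2][C@@H:4]1c1cc(F)cc(F)c1`.

The two reactions shown share their class: either one, taken from left to right as drawn, is a [2+2] cycloaddition of a ketene with a carbonyl compound to a beta-lactone.

The single change between the two drawings is the aryl group on C4: the 2-chlorophenyl member carries a 2-chlorophenyl group there, the 3,5-difluorophenyl member a 3,5-difluorophenyl group. Left-hand side, in both members: two separate molecules. One is the ketene, with a methyl group on C1, C1 double-bonded to C6, and C6 double-bonded to its own oxygen. The other is the aldehyde, with C4 double-bonded to O2. Right-hand side: one molecule, the beta-lactone, whose ring has four atoms, in the sequence C1, C6, O2, C4. Two bonds are new there: C1-C4 and C6-O2. C1-C6 drops to a single bond, and C4-O2 drops to a single bond. The aryl group stands directly on C4 on both sides: on the aldehyde carbon at left, on a ring carbon of the lactone at right. The halogens lie further off. The chlorine is on the phenyl carbon next to the one bound to C4; each fluorine is two phenyl carbons away from that one.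

The four reaction energies are computed at B3LYP-D3(BJ)/def2-SVP for the gas phase; two reaction energies within 1.0 kcal/mol of each other are too close to call; otherwise the more negative one is named as the lower; both reaction energies are defined alike: the difference between the separate, relaxed molecules of the two sides, with the left-hand side subtracted; the same structures, optimised at B3LYP-D3(BJ)/def2-SVP, are used for both kinds of energy, and the harmonic frequencies come from that level; in the zero-point-corrected energy each molecule's electronic energy is raised by the zero-point energy of its harmonic vibrations. For the reaction energy in electronic energy the calculation returns -32.9 kcal/mol for the 2-chlorophenyl member and -30.4 kcal/mol for the 3,5-difluorophenyl member; the two differ by 2.5 kcal/mol, with the 2-chlorophenyl member the lower. Taken in the zero-point-corrected energy, the reaction energy is -28.4 kcal/mol in the 2-chlorophenyl member's case and -26.0 kcal/mol in the 3,5-difluorophenyl member's; the difference comes to 2.4 kcal/mol, and the lower value belongs to the 2-chlorophenyl member. Run the 3,5-difluorophenyl member's reaction forwards and the 2-chlorophenyl member's backwards, on paper: the energy of that exchange is the 3,5-difluorophenyl member's reaction energy less the 2-chlorophenyl member's. The shifts from electronic energy to the zero-point-corrected energy are +4.5 kcal/mol (the 2-chlorophenyl member) and +4.4 kcal/mol (the 3,5-difluorophenyl member); with its sign, the difference is +2.5 kcal/mol before and +2.4 kcal/mol after the change, 0.1 kcal/mol apart. For 461 pairs from 357 reactions of the class, a reaction energy shifts by 4.8 kcal/mol in the median, a difference by 0.2 kcal/mol (sizes only); eight in ten differences change by 0.4 kcal/mol at most; ranking is possible in electronic energy for 393 pairs: in the zero-point-corrected energy the ranking comes out the same in 388, opposite in none, too close to call in 5; that count includes this pair. Given a further pair from this class, no correction is applied: the difference in electronic energy is taken over in the zero-point-corrected energy, and eight times out of ten that misses by 0.4 kcal/mol or less; in 388 of the 393 ranked pairs the lower member stays the same; one reaction energy alone shifts by 4.8 kcal/mol in the median, at least double the 0.2 kcal/mol of a difference; agreement between the two settings is counted; the accuracy of the harmonic treatment is a separate matter. Held against that rule, this pair's difference changes by 0.1 kcal/mol, within the rule's 0.4 kcal/mol; and the 2-chlorophenyl member keeps the lower reaction energy from electronic energy to the zero-point-corrected energy.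

How often such an estimate holds was counted on some computed cases of the class; for further cases it may hold less often.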